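`Cl[C:9]#[N+:4][N-:6]c1ccccc1.c1cc([C:5]#[CH:3])ccn1`

Two bonds have to form, C9-C5 and N6-C3, and the drawing breaks none: `Cl[C:9]#[N+:4][N-:6]c1ccccc1.c1cc([C:5]#[CH:3])ccn1>>Cl[c:9]1[n:4][n:6](-c2ccccc2)[cH:3][c:5]1-c1ccncc1`. I read the left side now. In `Cl[C:9]#[N+:4][N-:6]c1ccccc1`, C9 carries the chlorine and a triple bond to N4. N4 bears the formal plus charge. N6 bears the formal minus charge and the phenyl group. In `[CH:3]#[C:5]c1ccncc1`, C5 carries the pyridine ring and a triple bond to C3. C3 carries the terminal hydrogen.

Now the right side. `Cl[c:9]1[n:4][n:6](-c2ccccc2)[cH:3][c:5]1-c1ccncc1` holds a new five-membered ring. I walk around it by label: C9, N4, N6, C3, C5, and back to C9. N4 sits between C9 and N6 in that ring. C9 is joined to C5, so that pair closes one new bond. N6 is joined to C3, so that pair closes the other. The chlorine stays on C9. The phenyl group stays on N6. The pyridine ring stays on C5. C3 keeps its hydrogen. C9-N4 and C5-C3 are drawn as triple bonds on the left and as ring bonds on the right. I commit to this map of the atoms.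

The step drawn here, read from left to right, is a 1,3-dipolar cycloaddition of a nitrile imine to an alkyne.

I fix my terms now: unless something else is named, an energy here is an electronic energy at B3LYP-D3(BJ)/def2-SVP in the gas phase, and a barrier is counted from the complex of the two partners. One more term: by bond order is meant the Wiberg bond order in the IAO basis.

I take the pairs C9 with C5 and N6 with C3 and read their distances. 2% into the stretch of the path in which the bonds change, the electronic energy at B3LYP-D3(BJ)/def2-SVP in the gas phase stands at 5.1 kcal/mol above the complex of the two partners; C9-C5 is 2.63 Å long (bond order 0.07), N6-C3 is 2.60 Å long (0.08).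

Where does the transition state lie? The transition state lies at 21% of the stretch of the path in which the bonds change.

How far have the two forming bonds come at that point? The two forming bonds have made 14% of their change in bond order at the transition state, on average: by that measure (under 40% early, over 60% late) it is early; where it lies on the way, in per cent of the stretch, is another measure.

How high is the barrier? The climb comes out as a barrier of 6.7 kcal/mol in electronic energy above the complex of the two partners at B3LYP-D3(BJ)/def2-SVP in the gas phase. Beside it stands a barrier of 8.5 kcal/mol in electronic energy above the complex of the two partners at ωB97M-V/def2-TZVP//B3LYP-D3(BJ)/def2-SVP in the gas phase.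

The path has a single stage.

Now I return to C9-C5 and N6-C3. 98% into the stretch of the path in which the bonds change, the electronic energy at B3LYP-D3(BJ)/def2-SVP in the gas phase stands at 79.9 kcal/mol below the complex of the two partners; C9-C5 is 1.47 Å long (bond order 1.19), N6-C3 is 1.46 Å long (1.17). At 98% of that stretch the path is not yet at its end: the energy there lies 28.1 kcal/mol above the minimum at the product end of the path. The calculation gives a reaction energy of -108.0 kcal/mol in electronic energy between the minima at the two ends of the path at B3LYP-D3(BJ)/def2-SVP in the gas phase.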